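The groups around the reacting atoms can be read straight off the drawing of the step, `C[CH:2]([NH:4][CH2:9]N)[CH2:3]O>>C[CH-:2]/[NH+:4]=[CH:9]\N.O[CH3:3]`. Its class: steps of two public data sets, computed anew, in which bonds between the same elements form, break and change their order in the same pattern. The reactant, `C[CH:2]([CH2:3]O)[NH:4][CH2:9]N`, is a small open-chain molecule with two nitrogens and one oxygen. C2 is the branch point: it carries a methyl group, one hydrogen, the carbon C3 and the nitrogen N4. C3 is a methylene carbon bearing a hydroxyl group. N4 is a secondary amine nitrogen with one hydrogen of its own, joined to C2 on one side and to C9 on the other. C9 is a second methylene carbon, and its other substituent is a free amino group, which puts two nitrogens on one carbon. H9 is one of the two hydrogens on C9. The reactant has no ring and no multiple bond.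

Now to what has to change. C2-C3 breaks, which separates the hydroxyl-bearing carbon from the chain. C9-H9 breaks as well, H9 passes to C3, and C3-H9 forms as a new bond. C3 departs as methanol, `[CH3:3]O`, with its hydroxyl group and three hydrogens. At the saddle point the reacting atoms C2, C3, H9, C9 and N4 form a ring of five atoms.

The other product is `C[CH-:2]/[NH+:4]=[CH:9]\N`. In it, C9-N4 rises to a double bond, and C9 bears one hydrogen and the amino group. C2, with its methyl group and one hydrogen, carries a formal minus charge, and N4, with its hydrogen, carries a formal plus charge.

Counted from the minimum at the reactant end of the path: electronic energies, gas phase, geometries from B3LYP-D3(BJ)/def2-SVP throughout. The barrier of this step: 89.1 kcal/mol at M06-2X/def2-TZVP; 89.5 kcal/mol at ωB97M-V/def2-TZVP; the move, +0.4 kcal/mol. In its class, 79 steps computed alike, the same change comes to +0.4 kcal/mol in the median and to between -0.1 kcal/mol and +0.8 kcal/mol in eight of ten: this step lies inside that span. The class's median move, +0.4 kcal/mol, is small: what counts on a next step of this class computed alike is the allowance: the barrier at M06-2X/def2-TZVP with the median added came within 0.5 kcal/mol of the barrier at ωB97M-V/def2-TZVP in eight of ten or more of these steps. On this step itself 89.1 kcal/mol with the median added gives 89.5 kcal/mol, 0.0 kcal/mol from the 89.5 kcal/mol at ωB97M-V/def2-TZVP: within that allowance; with nothing added the two barriers lie 0.4 kcal/mol apart; this step is one of the 79 steps counted.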